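The question: what is the barrier of the step `O=C1CC[N+:5](=[CH2:3])[N-:8]1.C[C:4]#[C:1]CO>>C[C:4]1=[C:1](CO)[CH2:3][N:5]2CCC(=O)[N:8]21`, and what does that word stand for when one saddle point can be quoted as several numbers?

Two bonds have to form, C3-C1 and N8-C4. C3-N5 drops to a single bond, and C1-C4, triple in the alkyne, is double in the product. C4 carries the methyl group, C1 carries the hydroxymethyl group, and C3 is the methylene end on N5. In the ring of the dipole, N5 bears the formal positive charge and N8 the formal negative charge. The product holds two five-membered rings that share one bond. As drawn, from left to right, this step is a 1,3-dipolar cycloaddition of an azomethine imine to an alkyne.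

Three things are open. How high does the saddle point stand above the two separated molecules? How does that height change from one kind of energy to the next? And where does the step lead?

Here the level is ωB97M-V/def2-TZVP//B3LYP-D3(BJ)/def2-SVP in the gas phase, energies are told in electronic energy and a barrier is measured from the separated molecules, save where something else is named. For the bare electronic energy, the calculation finds a barrier that comes to 8.6 kcal/mol in electronic energy above the separated molecules at ωB97M-V/def2-TZVP//B3LYP-D3(BJ)/def2-SVP in the gas phase.

Zero-point energy is the next term to enter. The saddle point then has a barrier that comes to 10.1 kcal/mol in electronic energy with zero-point energy above the separated molecules at ωB97M-V/def2-TZVP//B3LYP-D3(BJ)/def2-SVP in the gas phase. Thermal terms come in with the enthalpy, and the step shows a barrier that comes to 9.4 kcal/mol in enthalpy above the separated molecules at ωB97M-V/def2-TZVP//B3LYP-D3(BJ)/def2-SVP in the gas phase. The barrier, counted from the separated molecules, moves by 0.8 kcal/mol when enthalpy takes the place of electronic energy at B3LYP-D3(BJ)/def2-SVP in the gas phase: the two values count as about the same.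

The activation term that enters the rate constant of transition state theory is the difference in the thermodynamic potential at constant temperature and pressure between the saddle point and the molecules it forms from. The harmonic treatment gives a barrier that comes to 24.4 kcal/mol in free energy (harmonic, 1 atm) above the separated molecules at ωB97M-V/def2-TZVP//B3LYP-D3(BJ)/def2-SVP in the gas phase. The barrier, counted from the separated molecules, rises by 15.8 kcal/mol when free energy (harmonic, 1 atm) takes the place of electronic energy at B3LYP-D3(BJ)/def2-SVP in the gas phase.

The treatment of the low modes is the next choice, and with it the calculation reaches a barrier that comes to 24.1 kcal/mol in free energy (low modes after Grimme, 1 atm) above the separated molecules at ωB97M-V/def2-TZVP//B3LYP-D3(BJ)/def2-SVP in the gas phase. The standard state is the remaining choice. With the new standard state, the harmonic treatment gives a barrier that comes to 22.6 kcal/mol in free energy (harmonic, 1 M) above the separated molecules at ωB97M-V/def2-TZVP//B3LYP-D3(BJ)/def2-SVP in the gas phase. The low-mode treatment gives a barrier that comes to 22.2 kcal/mol in free energy (low modes after Grimme, 1 M) above the separated molecules at ωB97M-V/def2-TZVP//B3LYP-D3(BJ)/def2-SVP in the gas phase.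

The step shows a reaction energy that comes to -48.7 kcal/mol in electronic energy between the minima at the two ends of the path at B3LYP-D3(BJ)/def2-SVP in the gas phase. The path has a reaction energy that comes to -50.4 kcal/mol in electronic energy between the minima at the two ends of the path at ωB97M-V/def2-TZVP//B3LYP-D3(BJ)/def2-SVP in the gas phase.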